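A: In `COC[C:2]1=[CH:8][C:4](=O)[C@H:1]1OC>>COC/[C:2]([CH:8]=[C:4]=O)=[CH:1]/OC` the one bond to break is C4-C1, and no bond forms between atoms that were apart.

B: Where do those two atoms stand in the reactant?

A: Side by side in a four-membered ring of C1, C2, C8 and C4. C4 carries the carbonyl oxygen, C1 carries a hydrogen and a methoxy group, C2 carries a methoxymethyl group, and C8 carries a hydrogen. The ring's one carbon-carbon double bond is C8-C2.

B: What happens to C4 once C4-C1 is gone?

A: C4-C8 rises to a double bond. C4 then has two double bonds, one to oxygen and one to C8, and that makes it a ketene carbon.

B: And the other end of the broken bond?

A: C2-C1 rises to a double bond, and C8-C2 drops to a single bond. The product's alkene carries the methoxy group on C1.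

B: What becomes of the stereocentre at C1?

A: In the reactant C1 has four different neighbours: hydrogen, the methoxy oxygen, C2 and C4. In the product it has three, and the stereocentre is gone; the drawing fixes the geometry of the new double bond.

B: Do the side groups change?

A: The methoxymethyl group stays on C2 and the methoxy oxygen stays on C1, with their bonds as drawn on both sides. The ring is gone, the atoms are the same, and the product is an open-chain isomer of the reactant.

B: How high is the pass from the ring to the open chain?

A: Each number in a solvent rests on single points at the gas-phase geometries, in electronic energy at B3LYP-D3(BJ)/def2-SVP, and is set against the gas phase; the barrier is counted from the minimum at the reactant end of the path; up to 0.5 kcal/mol counts as about the same. The calculation gives this ring opening a barrier of 31.6 kcal/mol in the gas phase.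

B: For acetonitrile, the conductor-like model raises the barrier by 2.2 kcal/mol; SMD raises it by 2.8 kcal/mol. For toluene, the conductor-like model raises the barrier by 1.2 kcal/mol; SMD raises it by 1.7 kcal/mol.

A: In the conductor-like model the barrier comes out 1.0 kcal/mol higher in acetonitrile than in toluene.

B: By charge is meant the IAO charge.

A: The labelled atoms are C1, C2, C4 and C8, the four carbons of the ring as drawn; at them C4-C1 breaks, C4-C8 rises to a double bond, C2-C1 rises to a double bond and C8-C2 drops to a single bond. The labelled atoms bear 0.12 e more charge, whatever its sign, at the transition state than at the reactant end of the path. Of every 100 steps computed alike whose labelled atoms bear over 0.10 e more charge, signs aside, at the transition state, acetonitrile in the conductor-like model lowers the barrier in 64, leaves it about the same in 21 and raises it in 15: this step is one of the 15 with the higher barrier; in SMD acetonitrile raises this step's barrier.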